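`[CH3:9][OH:1].C[C:4](c1c(F)c(F)c(F)c(F)c1F)=[O:5]`

C4, the carbonyl carbon of a methyl ketone, carries a methyl group and the group that varies: pentafluorophenyl in `CC(=O)c1c(F)c(F)c(F)c(F)c1F` and difluoromethyl in `CC(=O)C(F)F`. The partner in both members is methanol, `[CH3:9][OH:1]`, with H9 on its carbon C9 and H1 on its oxygen O1. The reaction as drawn for the pentafluorophenyl member is `[CH3:9][OH:1].C[C:4](c1c(F)c(F)c(F)c(F)c1F)=[O:5]>>[CH2:9]=[O:1].C[C@H:4](c1c(F)c(F)c(F)c(F)c1F)[OH:5]`. H9 passes from C9 to C4, and H1 passes from O1 to O5. H9-C4 and H1-O5 form, and H9-C9 and O1-H1 break. C9-O1 rises to a double bond and C4-O5 drops to a single bond. The products are `[CH2:9]=[O:1]` and an alcohol that keeps the varied group on C4. The change made thus sits directly on a reacting atom, the one that receives H9.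

The forecaster expected the barrier to depend mainly on how electrophilic C4 was. The forecaster reasoned that the difluoromethyl group would pull electron density from C4 through one sigma bond, with no pi system to give anything back. It reasoned that this would make C4 a better hydride acceptor. It thought that this ketone would have no conjugation to give up as C4 pyramidalised. The forecaster expected the pentafluorophenyl ring to be conjugated with the carbonyl, and it thought that this stabilisation would be partly sacrificed as C4 rehybridised. The forecaster concluded that the difluoromethyl member would have the lower barrier, and it judged how wide the gap would be.

Unless the sentence names something else, read every energy as electronic energy at ωB97M-V/def2-TZVP on geometries from B3LYP-D3(BJ)/def2-SVP in the gas phase and every barrier as measured from the separated molecules. On the order of the two members, the blind forecast that the difluoromethyl member would have the lower barrier holds: the barrier in electronic energy above the separated molecules at ωB97M-V/def2-TZVP//B3LYP-D3(BJ)/def2-SVP in the gas phase for the difluoromethyl member, 30.4 kcal/mol, is lower than that for the pentafluorophenyl member, 32.2 kcal/mol. The blind forecast of 3.0 kcal/mol for the gap by which the difluoromethyl member would lie below the other, both barriers taken in electronic energy above the separated molecules at ωB97M-V/def2-TZVP//B3LYP-D3(BJ)/def2-SVP in the gas phase, came out 1.2 kcal/mol too large, which counts as a hit. From one member to the other, the barrier in electronic energy above the separated molecules at ωB97M-V/def2-TZVP//B3LYP-D3(BJ)/def2-SVP in the gas phase of the difluoromethyl member lies 1.8 kcal/mol below that of the pentafluorophenyl member.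

The two transition states come next, bond by bond. The group stands on C4, and the bond to ask about is H9-C4, the one that forms on that atom. Bond orders are Wiberg bond orders in the IAO basis, at B3LYP-D3(BJ)/def2-SVP. For H9, at the transition state of the pentafluorophenyl member, H9-C9 and H9-C4 are about equally far along. Across the two migrating hydrogens, at the transition state of the pentafluorophenyl member, O1-H1 and H9-C4 are about equally far along. For H1, H1-O5 and O1-H1 are about equally far along at the transition state of the pentafluorophenyl member. At the transition state of the difluoromethyl member, H9-C4, H1-O5, H9-C9 and O1-H1 are about equally far along. Placing the two structures beside each other, the two members are about the same in the H9-C4 distance, the H1-O5 distance, the H9-C9 distance, the O1-H1 distance, the share of its change in bond order that H9-C4 has made, the share of its change in bond order that H1-O5 has made, the share of its change in bond order that H9-C9 has made and the share of its change in bond order that O1-H1 has made, all at the transition state. The transition state is central in both members.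

At the end of the step, the reaction energy in electronic energy between the separate, relaxed molecules of the two sides at ωB97M-V/def2-TZVP//B3LYP-D3(BJ)/def2-SVP in the gas phase for the difluoromethyl member, 1.6 kcal/mol, is lower than that for the pentafluorophenyl member, 4.5 kcal/mol. A second pair of barriers closes the comparison: the barrier in electronic energy above the separated molecules at B3LYP-D3(BJ)/def2-SVP in the gas phase for the difluoromethyl member, 21.1 kcal/mol, is lower than that for the pentafluorophenyl member, 23.5 kcal/mol.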